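Which bonds change in this step, and what sits at the atoms that carry them?

The groups at the reacting atoms can be read from the drawing, `C[N:9]([SiH3:3])[C:2](c1ccncc1)=[O:6]>>C/[N:9]=[C:2](\c1ccncc1)[O:6][SiH3:3]`: a methyl group and a silyl group stand on N9, with Si3 as the silicon of the silyl group, and a pyridine ring stands on C2.

As drawn, from left to right, this step is a 1,3-shift of a silyl group from nitrogen to oxygen.

The molecule on the left, `C[N:9]([SiH3:3])[C:2](=[O:6])c1ccncc1`, is an amide. Its nitrogen, N9, has three partners, namely the methyl carbon, Si3 and C2, and it bears no hydrogen. Si3 bears three hydrogens. C2 is the carbonyl carbon, and O6 is its oxygen, with C2 as its one partner. The pyridine ring is joined to C2 through the ring carbon opposite the ring nitrogen. The molecule on the right, `C/[N:9]=[C:2](/[O:6][SiH3:3])c1ccncc1`, is a silyl imidate. Here N9 has two partners, the methyl carbon and C2, while O6 has two partners, C2 and Si3. The new bond on the product side is Si3-O6, and the bond that is gone is Si3-N9. Between the two drawings, N9-C2 rises to a double bond and C2-O6 drops to a single bond.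

Each reaction energy is taken between the reactant and the product, each at its lowest located minimum; electronic energies in the gas phase are used throughout; one set of geometries, optimised at B3LYP-D3(BJ)/def2-SVP, serves both levels.

For this step the calculation gives a reaction energy of 4.6 kcal/mol at B3LYP-D3(BJ)/def2-SVP and of 2.9 kcal/mol at ωB97M-V/def2-TZVP; the shift is -1.7 kcal/mol.

Over 198 counted steps of this class, the shift has its median at -1.7 kcal/mol; -2.9 kcal/mol to -1.3 kcal/mol holds eight of ten; among those counted, this step lies inside that span.

For a further step of this class, the estimate of the reaction energy at ωB97M-V/def2-TZVP is the value at B3LYP-D3(BJ)/def2-SVP less 1.7 kcal/mol, with a margin of 1.2 kcal/mol, that span's farthest reach from its median; that margin is on the change of level alone.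

Worked on this step, 4.6 kcal/mol less 1.7 kcal/mol makes 2.9 kcal/mol: the value at ωB97M-V/def2-TZVP, to the tenth.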